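`C/[CH:7]=[CH:3]/[CH:4]=[CH:5]/CO.C[CH:1]=[O:2]>>C[C@H:7]1[CH:3]=[CH:4][C@@H:5](CO)[C@@H:1](C)[O:2]1`

`CO/[CH:5]=[CH:4]/[CH:3]=[CH:7]/C.C[CH:1]=[O:2]>>CO[C@H:5]1[CH:4]=[CH:3][C@@H:7](C)[O:2][C@H:1]1C`

The pair shown is made of two reactions of a single class: from left to right as drawn, a hetero-Diels-Alder reaction of a diene with a heterodienophile each time.

Both members share one reacting frame. The left-hand side of each holds acetaldehyde, with its C1-O2 double bond, and a diene chain with double bonds at C3-C7 and C5-C4, a methyl group standing on C7. The right-hand side of each holds a single product, a ring of six atoms: C1, O2, C7, C3, C4 and C5. That ring has two bonds the left-hand side lacks: C5-C1 forms between one diene end and the aldehyde carbon, and C7-O2 forms between the other diene end and the aldehyde oxygen. C1-O2 drops to a single bond, C3-C7 drops to a single bond, C5-C4 drops to a single bond, and C4-C3 rises to a double bond. One group is changed from one member to the other, and it stands on C5, an atom whose bonds change, on both sides. The hydroxymethyl member has a hydroxymethyl group there, joined to C5 through its carbon, with its oxygen two bonds from C5. The methoxy member has a methoxy group there, joined to C5 through its oxygen, with its methyl carbon two bonds from C5. On the right-hand side C5 is a ring carbon joined to C1 and C4.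

Only the medium changes; the reaction energies stay electronic and at B3LYP-D3(BJ)/def2-SVP; reactants and products keep their gas-phase structures, and the solvent model is applied to these in a single-point calculation; lower means further towards the negative; at 1.0 kcal/mol or less apart, two reaction energies are too close to call; either member's reaction energy is a difference between the separate, relaxed molecules of the two sides: right-hand side less left-hand side.

For the reaction energy in the gas phase the calculation returns -28.3 kcal/mol for the hydroxymethyl member and -19.0 kcal/mol for the methoxy member; the hydroxymethyl member's reaction energy is the lower of the two, by 9.3 kcal/mol.

In a conductor-like polarizable continuum model of acetonitrile the hydroxymethyl member shows a reaction energy of -24.6 kcal/mol, the methoxy member one of -16.6 kcal/mol; the hydroxymethyl member's reaction energy is the lower of the two, by 8.0 kcal/mol.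

Subtracting the hydroxymethyl member's reaction energy from the methoxy member's gives the energy of a formal exchange: the methoxy member's reaction forwards, the hydroxymethyl member's backwards.

The shifts from the gas phase to the conductor-like model of acetonitrile are +3.7 kcal/mol (the hydroxymethyl member) and +2.4 kcal/mol (the methoxy member); with its sign, the difference is +9.3 kcal/mol before and +8.0 kcal/mol after the change, 1.3 kcal/mol apart.

From 470 reactions of this class 479 pairs were formed and counted: 0.6 kcal/mol is the median size of a difference's change, 2.1 kcal/mol that of a reaction energy's shift; in eight pairs out of ten the change is 1.3 kcal/mol or less; for the 337 pairs that can be ranked in the gas phase, the ranking in the conductor-like model of acetonitrile is the same in 318, reversed in 1 and too close to call in 18; this pair is part of that count.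

Given a further pair from this class, the difference in the gas phase serves as the estimate in the conductor-like model of acetonitrile, to within 1.3 kcal/mol eight times out of ten; the ranking is kept in 318 of 337 ranked pairs; the 0.6 kcal/mol of a difference compares with 2.1 kcal/mol for a reaction energy on its own: at least double; the counts compare one setting with the other and give no verdict on the continuum model.

In this pair the difference changes by 1.3 kcal/mol, within the rule's 1.3 kcal/mol; the ranking is the same both times: the hydroxymethyl member lies lower in the gas phase and in the conductor-like model of acetonitrile.

How often such an estimate holds was counted on some computed cases of the class; for further cases it may hold less often.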